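A: The step as drawn: `O=[C:3]=[CH:4]/[CH:8]=[C:5](/OC(F)(F)F)[CH:2]=[CH2:9]>>O=[C:3]1[CH2:9][CH:2]=[C:5](OC(F)(F)F)[CH:8]=[CH:4]1`. On the left, C3 is the ketene carbon and carries the oxygen, and C4 next to it bears a hydrogen. C9 is the methylene end of the vinyl group on C5, joined to C2. The trifluoromethoxy group sits on C5, which stands between C2 and C8. Apart from the ketene oxygen, neither C3 nor C9 carries a substituent.

B: Which bonds have to change?

A: C3-C9 forms. C4-C8 rises to a double bond, and C5-C2 rises to a double bond. C3-C4 drops to a single bond, C8-C5 drops to a single bond, and C2-C9 drops to a single bond. The ring of the drawn product has six atoms: C3, C9, C2, C5, C8 and C4.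

B: So what kind of step is this?

A: As drawn, from left to right, this step is a six-electron ring closure of a dienylketene to a cyclohexa-2,4-dienone.

B: Where do the geometries come from?

A: The saddle point and the minima on both sides were optimised at B3LYP-D3(BJ)/def2-SVP. Every other level is a single point on those geometries.

B: Then three questions are open. How high is the barrier to closing C3-C9? What is the reaction energy? By how much do both numbers differ from level to level?

A: Start with the convention. Energies are given in electronic energy at B3LYP-D3(BJ)/def2-SVP in the gas phase, unless something else is named, and a barrier is counted from the reactant at its lowest located minimum.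

B: How high is the barrier, then?

A: The calculation finds an 11.7 kcal/mol barrier in electronic energy above the reactant at its lowest located minimum at B3LYP-D3(BJ)/def2-SVP in the gas phase.

B: And the reaction energy?

A: For that, the two sides are separated by a -24.1 kcal/mol reaction energy in electronic energy between the separate, relaxed molecules of the two sides at B3LYP-D3(BJ)/def2-SVP in the gas phase.

B: Now take a second level, B3LYP/def2-SVP. What is the barrier there?

A: On those geometries, the calculation arrives at a 13.3 kcal/mol barrier in electronic energy above the reactant at its lowest located minimum at B3LYP/def2-SVP//B3LYP-D3(BJ)/def2-SVP in the gas phase.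

B: And the reaction energy?

A: On the same geometries, the two sides are separated by a -22.9 kcal/mol reaction energy in electronic energy between the separate, relaxed molecules of the two sides at B3LYP/def2-SVP//B3LYP-D3(BJ)/def2-SVP in the gas phase.

B: How large is the shift in the barrier against the geometry's own level?

A: In electronic energy in the gas phase, the change from B3LYP-D3(BJ)/def2-SVP to B3LYP/def2-SVP//B3LYP-D3(BJ)/def2-SVP raises the barrier, counted from the reactant at its lowest located minimum, by 1.6 kcal/mol.

B: Next comes the change of basis set, to B3LYP-D3(BJ)/6-31G(d). What is the barrier there?

A: Here the computed value is an 11.1 kcal/mol barrier in electronic energy above the reactant at its lowest located minimum at B3LYP-D3(BJ)/6-31G(d)//B3LYP-D3(BJ)/def2-SVP in the gas phase.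

B: And the reaction energy?

A: The two sides are separated by a -25.7 kcal/mol reaction energy in electronic energy between the separate, relaxed molecules of the two sides at B3LYP-D3(BJ)/6-31G(d)//B3LYP-D3(BJ)/def2-SVP in the gas phase.

B: And the shift in the barrier?

A: In electronic energy in the gas phase, the change from B3LYP-D3(BJ)/def2-SVP to B3LYP-D3(BJ)/6-31G(d)//B3LYP-D3(BJ)/def2-SVP moves the barrier, counted from the reactant at its lowest located minimum, by 0.6 kcal/mol, which counts as about the same.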